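Read the groups off the drawing, `Cc1cc(C2CC2)c[n:1]c1.[CH2:2]1[O:7][O:8]1>>Cc1cc(C2CC2)c[n+:1]([O-:7])c1.[CH2:2]=[O:8]`: N1 is the ring nitrogen of a pyridine, with a hydrogen-bearing ring carbon on each side of it, and C2 is a methylene carbon in a three-membered ring with O7 and O8.

The step drawn here, read from left to right, is an oxidation of a pyridine at nitrogen to its N-oxide by a dioxirane.

What sits further out on the pyridine? You go one carbon beyond each neighbour of N1 and find a substituent: a methyl group on one side, a cyclopropyl group on the other. What does the dioxirane bring to N1? You have O7 and O8 joined to each other, each also bonded to C2, and C2 carries two hydrogens. Which bonds change? N1-O7 forms, O7-O8 breaks and O7-C2 breaks, while O8-C2 rises to a double bond. And what is new in the products? N1 now bears O7 and a formal positive charge, O7 bears a formal negative charge, and C2 and O8 make up formaldehyde.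

Barriers from the separated molecules, in electronic energy, in the gas phase, on geometries optimised at B3LYP-D3(BJ)/def2-SVP.

-3.5 kcal/mol: by so much this step's barrier moves from M06-2X/def2-TZVP, 22.5 kcal/mol, to ωB97M-V/def2-TZVP, 19.0 kcal/mol.

The moves of 33 steps computed alike in its class have the median -3.4 kcal/mol; eight of ten are found in the span from -3.6 kcal/mol to -3.2 kcal/mol: this step lies inside that span.

For a next step computed alike expect the barrier at ωB97M-V/def2-TZVP within 0.2 kcal/mol of its barrier at M06-2X/def2-TZVP plus the class's median: eight of ten or more of the counted steps lay inside.

With no median added, this step's two barriers, 22.5 kcal/mol and 19.0 kcal/mol, are 3.5 kcal/mol apart; with the median added the sum reads 19.1 kcal/mol and misses by 0.1 kcal/mol: within the allowance.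

None of the 33 steps counted is this step.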